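`N#CC[N:6]=[N+:1]=[N-:7].C[C:5](CO)=[CH2:9]>>C[C@@:5]1(CO)[N:7]=[N:1][N:6](CC#N)[CH2:9]1` Of the three nitrogen atoms of the azide group, is it the central one, drawn with the positive formal charge, whose charge changes most toward negative on the way to the transition state? The azide `N#CC[N:6]=[N+:1]=[N-:7]` bears a cyanomethyl group; the alkene `C[C:5](CO)=[CH2:9]` has a methylene end and an inner carbon that bears a methyl and a hydroxymethyl group. N6-C9 forms and N7-C5 forms, and the five-membered ring of `C[C@@:5]1(CO)[N:7]=[N:1][N:6](CC#N)[CH2:9]1` closes. In the calculation at the reactant end of the path the two partners lie side by side in one complex.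

The IAO charges on the labelled atoms, at B3LYP-D3(BJ)/def2-SVP, in e, each at the reactant end of the path, at the transition state and at the product end: N6 -0.27, -0.20, -0.11; N1 0.34, 0.19, -0.02; N7 -0.17, -0.17, -0.20; C9 -0.33, -0.26, -0.18; C5 0.02, 0.01, 0.09. N1 is the middle nitrogen of the azide group, drawn with the positive formal charge and bonded to N6 on one side and to the terminal N7 on the other, and the largest shift toward negative charge among the labelled atoms on the way to the transition state is N1's: 0.15 e. The larger part of the shift in charge on the labelled atoms takes place after the transition state.

Once more in the order reactant end of the path, transition state, product end, the bonds that change have these Wiberg orders (IAO basis, at B3LYP-D3(BJ)/def2-SVP): N6-C9 0.00, 0.31, 0.97; N7-C5 0.00, 0.31, 0.95; N6-N1 1.53, 1.40, 1.13; C9-C5 1.91, 1.54, 0.98; N1-N7 2.31, 2.11, 1.83. N7 is the terminal nitrogen of the azide, drawn with the negative formal charge, and C5 is the alkene carbon that bears the methyl and the hydroxymethyl group; N7-C5 makes up 55% of the stretching of the two forming bonds in the transition state's imaginary mode (387i cm-1): the largest share. Added up over the changing bonds that end at one atom, the Wiberg orders at the reactant end of the path, at the transition state and at the product end come to: N1 (N6-N1 and N1-N7): 3.84, 3.51, 2.96, at the transition state neither lowest nor highest by as much as 0.10. For the approach of the azide group to the carbon-carbon double bond the calculation gives a barrier in electronic energy above the separated molecules at ωB97M-V/def2-TZVP//B3LYP-D3(BJ)/def2-SVP in the gas phase that comes to 18.4 kcal/mol.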